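Begin with the drawing and read the groups off it: `CC(=O)[CH:4]=[N+:3]=[N-:9].C/[CH:5]=[CH:1]/C1OCCO1>>CC(=O)[C@H:4]1[N:3]=[N:9][C@@H:5](C)[C@@H:1]1C1OCCO1`. On the left stands the diazo compound. Its carbon C4 carries an acetyl group and one hydrogen, and from C4 the chain runs on to N3 and then to the terminal N9; N3 bears the formal plus charge and N9 the formal minus. Next comes the alkene. You can see that its double bond joins C1 and C5, that C5 carries a methyl group and that C1 carries a dioxolane ring. Each of these two carbons also keeps one hydrogen.

As drawn, from left to right, this step is a 1,3-dipolar cycloaddition of a diazo compound to an alkene.

Now compare the product side. C4-C1 forms and N9-C5 forms, so two bonds form and a ring closes through C4, N3, N9, C5 and C1. C4-N3 drops to a single bond, and C1-C5 drops to a single bond too. The formal charges on N3 and N9 are gone on the product side, where the two nitrogens sit in the ring joined by a double bond. The acetyl group stays on C4, the methyl group on C5 and the dioxolane ring on C1, so each of these three ring carbons carries one group.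

That much you read off the structures. For the rest you need the calculation, and two conventions apply from here on. Here the level is B3LYP-D3(BJ)/def2-SVP in the gas phase, energies are told in electronic energy and a barrier is measured from the complex of the two partners, save where something else is named. Charges are IAO charges and bond orders are Wiberg bond orders in the IAO basis.

Now walk along the path with your eye on C4 and C1, and on N9 and C5. 26% into the stretch of the path in which the bonds change, the electronic energy at B3LYP-D3(BJ)/def2-SVP in the gas phase stands at 22.0 kcal/mol above the complex of the two partners; C4-C1 is 2.37 Å long (bond order 0.18), N9-C5 is 2.35 Å long (0.18).

Where does the transition state lie? The transition state comes at 41% of the stretch of the path in which the bonds change. And how high is it? The calculation finds a barrier of 24.5 kcal/mol above the complex of the two partners, in electronic energy at B3LYP-D3(BJ)/def2-SVP in the gas phase. Beside that number stands a barrier of 26.4 kcal/mol above the complex of the two partners, in electronic energy at ωB97M-V/def2-TZVP//B3LYP-D3(BJ)/def2-SVP in the gas phase.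

How far have the two forming bonds come at that point? At the transition state the two forming bonds stand, on average, at 35% of their change in bond order; under 40% counts as early and over 60% as late, so it is early; the per cent of the stretch measures something else, the place on the way. The path has a single stage.

Now return to C4-C1 and N9-C5. 75% into the stretch of the path in which the bonds change, the electronic energy at B3LYP-D3(BJ)/def2-SVP in the gas phase stands at 8.4 kcal/mol above the complex of the two partners; C4-C1 is 1.81 Å long (bond order 0.80), N9-C5 is 1.87 Å long (0.74). The path goes on beyond the point at 75% of that stretch: the energy there is still 28.4 kcal/mol above the minimum at the product end of the path. The step has a reaction energy that comes to -20.0 kcal/mol between the minima at the two ends of the path, in electronic energy at B3LYP-D3(BJ)/def2-SVP in the gas phase. This step's reaction energy is better taken from ωB97M-V/def2-TZVP, which on the same geometries gives -29.1 kcal/mol.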